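Let us begin with what the forecaster had in front of it: the structures, the bonds that change, the level and medium of the calculation, and the question. It saw no number from the calculation. We put the step on the board: `[CH:10]([CH2:5][O:6][c:7]1c(-n2c3c(cc2)cccc3)cc(C(N2Cc3c(cccc3)CC2)=O)[c:2](O)[cH:8]1)=[CH2:3]>>C1N(CCc2ccccc21)C(C1C=C([C:7]([C@@H:8]([C:2]=1O)[CH2:3][CH:10]=[CH2:5])=[O:6])n1ccc2ccccc21)=O`.

As drawn, the step is a Claisen shift of an allyl aryl ether.

On the left, O6 bridges the ring carbon C7 and C5, and the chain runs on from C5 through C10 to C3, with the double bond between C10 and C3. On the right, C3 is bonded to C8, a ring carbon that carries one hydrogen. C7 carries O6 as a carbonyl oxygen, and the double bond of the chain lies between C10 and C5. In both drawings C8 sits between C7 and C2, and C2 carries a hydroxyl group. Two bonds are marked: C5-O6 breaks and C3-C8 forms.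

The forecaster reasoned that the product would lose its aromatic ring. It assumed that the barrier should lie close to that of the parent allyl aryl ether. The substituents should change that value only a little. The amide carbonyl para to the ether oxygen was thought to withdraw electron density. The forecaster thought that the hydroxyl group on C2 would make C8 more nucleophilic. The indolyl group should mainly push the allyl chain towards C8. All of these should bring the barrier slightly below the parent value. The forecaster expected a transition state of dissociative character, with C5-O6 strongly stretched. The forecaster expected C3-C8 to be long there because the ring should resist dearomatization.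

We turn to the calculation.

A neural network potential named OrbMol v2 gave energies and geometries.

Throughout, barriers count from the minimum at the start of the path, as gas-phase electronic energy, unless noted.

How high is the climb? The calculation returns a barrier of 34.7 kcal/mol. The path started from a single initial conformer.

The blind forecast of 35.5 kcal/mol for the barrier turned out 0.8 kcal/mol too high.

The step as drawn carries a reaction energy of 5.2 kcal/mol, from one end of the path to the other.

Now the saddle point itself. Wiberg bond orders are those of GFN2-xTB.

On the two bonds marked in the drawing we read a bond order of 0.34 for C3-C8 at the saddle point and a bond order of 0.35 for C5-O6. The ring bonds at C8 carry a bond order of 1.22 for C7-C8 and a bond order of 1.21 for C8-C2. Around the carbonyl oxygen and the allyl chain we find a bond order of 1.42 for O6-C7, a bond order of 1.45 for C10-C5 and a bond order of 1.48 for C3-C10.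

That leaves the distances. For the new bond the optimised structures have C3-C8 at 1.56 Å at the path's end and C3-C8 at 2.17 Å in the transition state.

The forecast of 2.35 Å for C3-C8 lay 0.18 Å too long.

The carbon-oxygen bond shows C5-O6 measuring 1.44 Å at the path's start and C5-O6 at 2.03 Å at the saddle point.

The forecast of 2.15 Å for C5-O6 was 0.12 Å too long. The potential imitates ωB97M-V/def2-TZVPD. The energy of the saddle point was lowered by three tenths of a kcal/mol, to match DFT on related steps.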